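The bonds come straight from `[CH2:5]=[N+:2]=[N-:7].C[C:1]#[C:6]c1ccccc1F>>C[C:1]1=[C:6](c2ccccc2F)[N:7]=[N:2][CH2:5]1`. C5-C1 and N7-C6 have to form. No bond is drawn as breaking. C5-N2 drops to a single bond. C1-C6 is triple in the alkyne on the left and double in the product. C5 is the methylene end of the left molecule and N7 is its terminal nitrogen. C1 carries the methyl group and C6 carries the fluorophenyl group. In the product, C5, C1, C6, N7 and N2 make up a ring of five atoms. As drawn, from left to right, this step is a 1,3-dipolar cycloaddition of a diazo compound to an alkyne.

At the saddle point the reacting atoms form a ring of five atoms. I work with that saddle point and the minima on both sides as optimised at B3LYP-D3(BJ)/def2-SVP. Every other level I bring in is a single point on those geometries. Two things are open. How high is the barrier at each level? How far does each number differ from the one at the geometry's own level?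

Unless something else is named, barriers are counted from the separated molecules and given in electronic energy, in the gas phase, at B3LYP-D3(BJ)/def2-SVP. There the calculation gives a barrier of 15.0 kcal/mol at B3LYP-D3(BJ)/def2-SVP in the gas phase, in electronic energy, above the separated molecules. For the whole step I get a -53.1 kcal/mol reaction energy at B3LYP-D3(BJ)/def2-SVP in the gas phase, in electronic energy, between the separate, relaxed molecules of the two sides.

Next I take the dispersion term off and keep the basis set. The step now shows a barrier of 21.2 kcal/mol at B3LYP/def2-SVP//B3LYP-D3(BJ)/def2-SVP in the gas phase, in electronic energy, above the separated molecules. Its overall balance is a -46.3 kcal/mol reaction energy at B3LYP/def2-SVP//B3LYP-D3(BJ)/def2-SVP in the gas phase, in electronic energy, between the separate, relaxed molecules of the two sides. At B3LYP-D3(BJ)/def2-SVP, in electronic energy, the D3(BJ) dispersion term lowers the barrier, counted from the separated molecules, by 6.2 kcal/mol.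

Now I change functional and basis set at once. This single point gives a barrier of 15.9 kcal/mol at PBE0-D3(BJ)/def2-TZVP//B3LYP-D3(BJ)/def2-SVP in the gas phase, in electronic energy, above the separated molecules. Beside it stands a -58.0 kcal/mol reaction energy at PBE0-D3(BJ)/def2-TZVP//B3LYP-D3(BJ)/def2-SVP in the gas phase, in electronic energy, between the separate, relaxed molecules of the two sides. Set against B3LYP-D3(BJ)/def2-SVP, PBE0-D3(BJ)/def2-TZVP//B3LYP-D3(BJ)/def2-SVP moves the barrier, counted from the separated molecules, by 0.9 kcal/mol: the two values count as about the same; both barriers are in electronic energy in the gas phase.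

Two basis sets come next under one functional. I begin with a barrier of 16.8 kcal/mol at M06-2X/6-31G(d)//B3LYP-D3(BJ)/def2-SVP in the gas phase, in electronic energy, above the separated molecules. With it goes a -59.3 kcal/mol reaction energy at M06-2X/6-31G(d)//B3LYP-D3(BJ)/def2-SVP in the gas phase, in electronic energy, between the separate, relaxed molecules of the two sides. Set against B3LYP-D3(BJ)/def2-SVP, M06-2X/6-31G(d)//B3LYP-D3(BJ)/def2-SVP raises the barrier, counted from the separated molecules, by 1.8 kcal/mol; both barriers are in electronic energy in the gas phase.

The other basis set brings a barrier of 17.9 kcal/mol at M06-2X/6-311+G(d,p)//B3LYP-D3(BJ)/def2-SVP in the gas phase, in electronic energy, above the separated molecules. For the overall step I note a -53.7 kcal/mol reaction energy at M06-2X/6-311+G(d,p)//B3LYP-D3(BJ)/def2-SVP in the gas phase, in electronic energy, between the separate, relaxed molecules of the two sides. Set against B3LYP-D3(BJ)/def2-SVP, M06-2X/6-311+G(d,p)//B3LYP-D3(BJ)/def2-SVP raises the barrier, counted from the separated molecules, by 2.9 kcal/mol; both barriers are in electronic energy in the gas phase.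

One functional remains. It yields a barrier of 20.6 kcal/mol at ωB97X-D/def2-TZVP//B3LYP-D3(BJ)/def2-SVP in the gas phase, in electronic energy, above the separated molecules. The step as a whole comes out as a -53.8 kcal/mol reaction energy at ωB97X-D/def2-TZVP//B3LYP-D3(BJ)/def2-SVP in the gas phase, in electronic energy, between the separate, relaxed molecules of the two sides. Set against B3LYP-D3(BJ)/def2-SVP, ωB97X-D/def2-TZVP//B3LYP-D3(BJ)/def2-SVP raises the barrier, counted from the separated molecules, by 5.6 kcal/mol; both barriers are in electronic energy in the gas phase.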